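Student: When these two molecules join into a ring, where along the way does the top of the barrier lie, and how high is it?

Tutor: Let us start at the reactant end, with both molecules still whole. One of them is `CC[C:1]#[N+:7][N-:3]C`. In it, C1 bears an ethyl group and is drawn with a triple bond to N7. N7 has a formal positive charge and is joined to N3, which has a formal negative charge and bears a methyl group. The other molecule is `N#C/[CH:4]=[CH:6]\C#N`, an alkene whose two carbon atoms, C4 and C6, each bear a hydrogen and a cyano group.

Now look at the product, `CC[C:1]1=[N:7][N:3](C)[C@H:6](C#N)[C@@H:4]1C#N`. It holds a ring of five atoms: C1, N7, N3, C6 and C4. Comparing the drawings tells us what must happen. C1-C4 forms and N3-C6 forms, so two new bonds close the ring. C1-N7 drops to a double bond, and C4-C6 drops to a single bond. The formal charges on N7 and N3 are gone in the product. The whole change, with its labels, is `CC[C:1]#[N+:7][N-:3]C.N#C/[CH:4]=[CH:6]\C#N>>CC[C:1]1=[N:7][N:3](C)[C@H:6](C#N)[C@@H:4]1C#N`.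

That leaves your questions open, and I add two of mine. How long are the two new contacts at the start of the stretch in which the bonds change? How long are they at the top?

We need two conventions for what comes. On the energies: energies are given in electronic energy at B3LYP-D3(BJ)/def2-SVP in the gas phase, unless something else is named, and a barrier is counted from the complex of the two partners. On the bonds: by bond order is meant the Wiberg bond order in the IAO basis.

Take a point close to the start of the stretch, and look at the two gaps that are to close, from C1 across to C4 and from N3 across to C6. In the calculation, 2% into the stretch of the path in which the bonds change, the electronic energy at B3LYP-D3(BJ)/def2-SVP in the gas phase stands at 1.1 kcal/mol above the complex of the two partners; C1-C4 is 2.57 Å long (bond order 0.10), N3-C6 is 2.64 Å long (0.11).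

Next, keep your eye on the same two gaps and on the energy, and go on to the highest point of the path. As for its place, the transition state lies at 27% of the stretch of the path in which the bonds change. There the reacting atoms form a ring of five atoms, and 27% into the stretch of the path in which the bonds change, the electronic energy at B3LYP-D3(BJ)/def2-SVP in the gas phase stands at 2.8 kcal/mol above the complex of the two partners; C1-C4 is 2.26 Å long (bond order 0.27), N3-C6 is 2.43 Å long (0.22).

Does the path pass through anything else on its way to the ring? According to the computed path, the path has a single stage.

Now your question about the height. The climb along this path comes out as a barrier of 2.8 kcal/mol in electronic energy above the complex of the two partners at B3LYP-D3(BJ)/def2-SVP in the gas phase. A second energy evaluation on the same geometries yields a barrier of 3.4 kcal/mol in electronic energy above the complex of the two partners at ωB97M-V/def2-TZVP//B3LYP-D3(BJ)/def2-SVP in the gas phase.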